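How does this open chain close into two rings, bond by bond?

Let us begin with the drawing, `CC(=O)/[CH:6]=[CH:1]/[CH:7]=[CH:2]/CCC[CH:5]=[CH2:4]>>CC(=O)[C@@H:6]1[CH2:4][C@@H:5]2CCC[C@@H:2]2[CH:7]=[CH:1]1`. C6 carries the acetyl group and is doubly bonded to C1. C1 is joined to C7, and C7 is doubly bonded to C2. C2 carries a chain of three methylene groups that ends at C5, and C5 is doubly bonded to C4, a methylene end. Two bonds form: C2-C5 and C6-C4. C7-C1 rises to a double bond, and C2-C7, C1-C6 and C5-C4 each drop to a single bond. The drawn product holds a five-membered ring fused to a six-membered ring, and the acetyl group sits on the six-membered ring. On the path we follow here, the ring fusion is cis.

The step drawn here, read from left to right, is an intramolecular Diels-Alder reaction.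

Before any number, take it slowly and ask what the structures alone might lead one to think. The forecaster reasoned that the acetyl group and the plain alkene would be a poor electronic match. It expected the barrier to be on the high side, with the tether helping by holding the partners together. It expected C2-C5 to change before C6-C4, since the tether should hold C2 and C5 close and the acetyl group should let C6-C4 lag. The transition state should be central, and the path should run in a single stage.

Now to the calculation: unless the sentence names something else, read every energy as electronic energy at B3LYP-D3(BJ)/def2-SVP in the gas phase and every barrier as measured from the minimum at the reactant end of the path. The bond orders are of Wiberg's kind, in the IAO basis and the charges are IAO charges.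

Keep your eye on the two forming bonds, C2-C5 and C6-C4. At 3% of the stretch of the path in which the bonds change, the electronic energy at B3LYP-D3(BJ)/def2-SVP in the gas phase is 8.1 kcal/mol above the minimum at the reactant end of the path, with C2-C5 at 2.68 Å (bond order 0.06), C6-C4 at 2.66 Å (0.06).

Where does the transition state lie? The transition state comes at 47% of the stretch of the path in which the bonds change. The blind forecast that the transition state would be central does not hold: early or late is judged here by the bond orders: on average the two forming bonds have come 38% of their way at the transition state (early under 40%, late over 60%), which makes it early; the place on the way, in per cent of the stretch, is a second measure.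

How high does the transition state stand? The calculation gives a barrier of 23.2 kcal/mol at ωB97M-V/def2-TZVP//B3LYP-D3(BJ)/def2-SVP in the gas phase, in electronic energy, above the minimum at the reactant end of the path. Beside it stands a barrier of 18.8 kcal/mol at B3LYP-D3(BJ)/def2-SVP in the gas phase, in electronic energy, above the minimum at the reactant end of the path. The blind forecast of 25.0 kcal/mol for the barrier in electronic energy above the minimum at the reactant end of the path at B3LYP-D3(BJ)/def2-SVP in the gas phase proved 6.2 kcal/mol too high.

Beyond the transition state, return to the same atoms, C2 with C5 and C6 with C4. At 51% of the stretch of the path in which the bonds change, the electronic energy at B3LYP-D3(BJ)/def2-SVP in the gas phase is 18.5 kcal/mol above the minimum at the reactant end of the path, with C2-C5 at 2.19 Å (bond order 0.43), C6-C4 at 2.16 Å (0.44). The point at 51% of that stretch is not the path's end: its energy stands 50.6 kcal/mol above the minimum at the product end of the path. The step carries a reaction energy of -32.1 kcal/mol at B3LYP-D3(BJ)/def2-SVP in the gas phase, in electronic energy, between the minima at the two ends of the path.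

And do the two new bonds change together or one after the other? The blind forecast that C2-C5 would change before C6-C4 along the path does not hold: along the path C6-C4 and C2-C5 change together. C2-C5 reaches half of its change at 55% of the stretch of the path in which the bonds change, and C6-C4 reaches half of its change at 54% of that stretch. C6-C4 and C2-C5 are about equally far along at the transition state. The blind forecast that the path would run in one stage holds: the path has a single stage.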